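Student: What has to happen in this step, `c1(ccccc1)[C@@H]1[C@H](c2ccccc2)OC([C:7]1=[CH2:2])=O.C1CC[CH:5]CC1>>c1([C@@H]2OC([C:7]([CH2:2][CH:5]3CCCCC3)[C@@H]2c2ccccc2)=O)ccccc1`, and how high is its barrier?

Tutor: One bond forms: C2-C5, between the methylene carbon C2 of the substrate and the radical carbon C5 of the cyclohexyl radical. No bond breaks as drawn. C2-C7, drawn double in the substrate, drops to a single bond in the product. The change drawn is an addition of a carbon radical to the methylene carbon of an alkene that bears a carbonyl group.

Now look at the groups around those atoms. The substrate holds a five-membered ring with a ring oxygen and a carbonyl group, and two neighbouring ring carbons each bear a phenyl group. C7 belongs to that ring and is bonded to the carbonyl carbon and to one of the phenyl-bearing carbons. C2 carries only hydrogens besides C7. C5 is bonded to two ring carbons and one hydrogen. In the product, C7 is drawn as the radical centre.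

That leaves some open questions. How close are C2 and C5 at the saddle, and how far has C2-C7 stretched there? What is the barrier, and where does the step finish?

Take the lengths in turn. The double bond in the substrate shows a C2-C7 length of 1.32 Å in the path's first minimum. The calculation returns C2-C5 of length 2.39 Å in the transition state, beside C2-C7 of length 1.34 Å at the saddle. Both bonds are drawn single in the product, with C2-C5 of length 1.55 Å at the path's end and a C2-C7 distance of 1.48 Å at the path's end.

Turning to the energies, numbers mean gas-phase free energy (Grimme's treatment of low modes, at 298 K and 1 atm), measured from the complex of both partners. The source of both geometries and energies is the neural network potential OrbMol v2. The computed step has a barrier of 4.2 kcal/mol. Its overall balance is a reaction energy of -26.4 kcal/mol from one end of the path to the other. A single arrangement and conformer of the partners was followed, and a lower one may exist. The potential stands in for ωB97M-V in def2-TZVPD.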